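Which groups sit on the reacting atoms of `CC(C)(C)OC(=O)[C@@:9]1(C)[CH2:2][C:5](=O)[O:4]1>>CC(C)(C)OC(=O)[C:9](C)=[O:4].O=[C:5]=[CH2:2]`? C9 carries a methyl group and a tert-butyl ester group, joined through the ester's carbonyl carbon. C2 is a methylene group with its two hydrogens. C5 carries a carbonyl oxygen that bears no label.

The step drawn here, read from left to right, is a [2+2] cycloreversion of a beta-lactone to a ketene and a carbonyl compound.

What stands on the left? One molecule, `CC(C)(C)OC(=O)[C@@:9]1(C)[CH2:2][C:5](=O)[O:4]1`, which holds a four-membered ring of three carbons and one oxygen. In this ring O4 links C9 to C5, and C2 links C5 to C9. C9 is drawn as a stereocentre with a defined configuration.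

What stands on the right? Two molecules. The first is the carbonyl compound `C[C:9](=[O:4])C(=O)OC(C)(C)C`, in which O4 is the oxygen of a ketone on C9, and this ketone carbonyl is bonded directly to the ester carbonyl. The second is the ketene `[CH2:2]=[C:5]=O`, a chain of C2, C5 and the oxygen of C5, with two double bonds meeting at C5.

Which bonds change between the two sides? Two bonds break, C2-C9 and O4-C5. C2-C5 rises to a double bond, and C9-O4 rises to a double bond. C9 has three neighbours on the right, and its stereocentre is gone.

A reaction energy is the difference between the separate, relaxed molecules of the two sides; one set of geometries, optimised at B3LYP-D3(BJ)/def2-SVP, serves both levels; the energies are electronic, in the gas phase. For this step the calculation gives a reaction energy of 30.5 kcal/mol at M06-2X/def2-TZVP and of 32.2 kcal/mol at ωB97M-V/def2-TZVP: the reaction energy shifts by +1.7 kcal/mol. Among the 167 steps counted for this class, the shift has its median at +1.6 kcal/mol; +1.0 kcal/mol to +2.1 kcal/mol holds eight of ten; this step is among those counted and lies inside that span. For a further step in this class, the class's rule gives its reaction energy at ωB97M-V/def2-TZVP as the one at M06-2X/def2-TZVP plus 1.6 kcal/mol, give or take 0.6 kcal/mol, as far as that span reaches from the median; that margin is on the change of level alone. On this step: 30.5 kcal/mol plus 1.6 kcal/mol gives 32.1 kcal/mol; at ωB97M-V/def2-TZVP the calculation gives 32.2 kcal/mol; the difference, 0.1 kcal/mol, is inside the margin.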